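On the left of `Br[C:3]([CH:7]=[C:9]=[O:4])=[O:8].C[C:6]#[CH:10]>>C[c:6]1[o:8][c:3](Br)[cH:7][c:9](=[O:4])[cH:10]1`, bromine sits on C3, the carbon that also bears O8 and is joined through C7 to the ketene carbon C9 with its oxygen O4. C7 carries a hydrogen. On the alkyne, the methyl group sits on C6 and a hydrogen on C10.

As drawn, from left to right, this step is a [4+2] cycloaddition of an alpha-oxoketene with an alkyne to a 4H-pyran-4-one.

Two bonds form, O8-C6 and C9-C10. The product ring has six atoms. As drawn, C3-C7 gains double-bond character, while O8-C3 and C7-C9 drop to single bonds and C6-C10 drops from a triple to a double bond.

How hard should this be? The forecaster reasoned that the ketene carbon C9 would be very electron-poor. It reasoned that the chain from O8 to C9 was already planar and conjugated, so that the entropy and distortion costs should be modest. The forecaster judged that alkynes would be weaker partners than electron-rich alkenes and that the methyl group of propyne should help only a little. That should push the barrier up. The forecaster expected a strongly downhill step overall. It reasoned that a high-energy ketene and a triple bond would give way to two new sigma bonds. It thought that delocalization in the new ring should add further stabilization.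

Unless something else is named, an energy here is an electronic energy at ωB97M-V/def2-TZVP on geometries from B3LYP-D3(BJ)/def2-SVP in the gas phase, and a barrier is counted from the separated molecules.

The calculation gives a barrier of 19.9 kcal/mol in electronic energy above the separated molecules at ωB97M-V/def2-TZVP//B3LYP-D3(BJ)/def2-SVP in the gas phase. As for the height of the climb, the blind forecast of 23.0 kcal/mol for the barrier in electronic energy above the separated molecules at ωB97M-V/def2-TZVP//B3LYP-D3(BJ)/def2-SVP in the gas phase came out 3.1 kcal/mol too high.

Now the same saddle point in other kinds of energy. Zero-point energy comes in next, and the step shows a barrier of 20.8 kcal/mol in electronic energy with zero-point energy above the separated molecules at ωB97M-V/def2-TZVP//B3LYP-D3(BJ)/def2-SVP in the gas phase.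

The enthalpy of activation is the heat that must go in at constant pressure to bring the separated molecules to the saddle point. For this step, enthalpy gives a barrier of 20.3 kcal/mol in enthalpy above the separated molecules at ωB97M-V/def2-TZVP//B3LYP-D3(BJ)/def2-SVP in the gas phase.

The harmonic free energy gives a barrier of 31.9 kcal/mol in free energy (harmonic, 1 atm) above the separated molecules at ωB97M-V/def2-TZVP//B3LYP-D3(BJ)/def2-SVP in the gas phase.

Treating the low modes after Grimme gives a barrier of 32.4 kcal/mol in free energy (low modes after Grimme, 1 atm) above the separated molecules at ωB97M-V/def2-TZVP//B3LYP-D3(BJ)/def2-SVP in the gas phase.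

With the standard state changed, the harmonic treatment gives a barrier of 30.0 kcal/mol in free energy (harmonic, 1 M) above the separated molecules at ωB97M-V/def2-TZVP//B3LYP-D3(BJ)/def2-SVP in the gas phase.

Next the geometries stay and the method changes. The barrier in electronic energy above the separated molecules in the gas phase, always with the saddle point and the minima on both sides as optimised at B3LYP-D3(BJ)/def2-SVP, comes to 12.3 kcal/mol at B3LYP-D3(BJ)/def2-SVP, 9.7 kcal/mol at B3LYP-D3(BJ)/6-31G(d), 16.4 kcal/mol at ωB97X-D/def2-SVP, 19.4 kcal/mol at ωB97X-D/def2-TZVP and 19.9 kcal/mol at ωB97M-V/def2-TZVP.

Beyond the saddle point lies the pyranone `Cc1cc(=O)cc(Br)o1`. The path ends with a reaction energy in electronic energy between the minima at the two ends of the path at ωB97M-V/def2-TZVP//B3LYP-D3(BJ)/def2-SVP in the gas phase that comes to -44.6 kcal/mol. The two sides, taken apart, show a reaction energy in electronic energy between the separate, relaxed molecules of the two sides at ωB97M-V/def2-TZVP//B3LYP-D3(BJ)/def2-SVP in the gas phase that comes to -47.7 kcal/mol. The blind forecast of -55.0 kcal/mol for the reaction energy in electronic energy between the separate, relaxed molecules of the two sides at ωB97M-V/def2-TZVP//B3LYP-D3(BJ)/def2-SVP in the gas phase came out 7.3 kcal/mol too low.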